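The bonds to be made and broken in `C/[CH:5]=[CH:8]/CC#N.N#Cc1ccc([C:2](=[O:9])[O:4][OH:10])cc1>>C[C@H:5]1[C@H:8](CC#N)[O:10]1.N#Cc1ccc([C:2]([OH:9])=[O:4])cc1` are these: C5-O10, C8-O10 and H10-O9 form, while O10-H10 and O10-O4 break. As drawn, from left to right, this step is an epoxidation of an alkene by a peracid (the Prilezhaev reaction). O10 starts on O4 in `N#Cc1ccc([C:2](=[O:9])[O:4][OH:10])cc1` and ends bonded to C5 and C8 in `C[C@@H:5]1[O:10][C@H:8]1CC#N`. H10 starts on O10 and ends on O9 in `N#Cc1ccc([C:2](=[O:4])[OH:9])cc1`. As drawn, C5-C8 drops to a single bond, C2-O9 drops to a single bond and O4-C2 rises to a double bond. The product `C[C@@H]1O[C@H]1CC#N` contains a three-membered ring. Neither cyano group takes part in the bonds named.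

This step has one saddle point. How high does it stand? And what does the answer depend on: which kind of energy is quoted, which method is applied to the same geometries, which medium surrounds the molecules?

A first number needs a convention. Energies are given in electronic energy at ωB97M-V/def2-TZVP//B3LYP-D3(BJ)/def2-SVP in the gas phase and a barrier is counted from the separated molecules, unless something else is named. On these terms the step has a barrier of 21.6 kcal/mol at ωB97M-V/def2-TZVP//B3LYP-D3(BJ)/def2-SVP in the gas phase, in electronic energy, above the separated molecules.

That number is a bare electronic energy, and each further kind of energy gives the same saddle point a value of its own. The next rung of the ladder carries a barrier of 21.3 kcal/mol at ωB97M-V/def2-TZVP//B3LYP-D3(BJ)/def2-SVP in the gas phase, in electronic energy with zero-point energy, above the separated molecules. After it stands a barrier of 21.4 kcal/mol at ωB97M-V/def2-TZVP//B3LYP-D3(BJ)/def2-SVP in the gas phase, in enthalpy, above the separated molecules. Free energy enters with a barrier of 32.3 kcal/mol at ωB97M-V/def2-TZVP//B3LYP-D3(BJ)/def2-SVP in the gas phase, in free energy (harmonic, 1 atm), above the separated molecules. A different treatment of the low modes gives a barrier of 34.4 kcal/mol at ωB97M-V/def2-TZVP//B3LYP-D3(BJ)/def2-SVP in the gas phase, in free energy (low modes after Grimme, 1 atm), above the separated molecules. The standard state of a free energy for dissolved species is the fixed concentration at which every species is taken to be present. With that choice, the harmonic treatment comes to a barrier of 30.4 kcal/mol at ωB97M-V/def2-TZVP//B3LYP-D3(BJ)/def2-SVP in the gas phase, in free energy (harmonic, 1 M), above the separated molecules. The treatment of the low modes named above gives a barrier of 32.5 kcal/mol at ωB97M-V/def2-TZVP//B3LYP-D3(BJ)/def2-SVP in the gas phase, in free energy (low modes after Grimme, 1 M), above the separated molecules.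

The electronic energy itself depends on the method. One set of structures, the saddle point and the minima on both sides as optimised at B3LYP-D3(BJ)/def2-SVP, gives a barrier in electronic energy above the separated molecules in the gas phase of 10.6 kcal/mol at B3LYP-D3(BJ)/def2-SVP, 25.9 kcal/mol at M06-2X/def2-TZVP, 20.1 kcal/mol at ωB97X-D/def2-SVP and 21.6 kcal/mol at ωB97M-V/def2-TZVP. Two comparisons come next. From B3LYP-D3(BJ)/def2-SVP to M06-2X/def2-TZVP//B3LYP-D3(BJ)/def2-SVP the barrier, counted from the separated molecules, rises by 15.3 kcal/mol; both barriers are in electronic energy in the gas phase. In the second comparison, from B3LYP-D3(BJ)/def2-SVP to ωB97X-D/def2-SVP//B3LYP-D3(BJ)/def2-SVP the barrier, counted from the separated molecules, rises by 9.5 kcal/mol; both barriers are in electronic energy in the gas phase.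

Last comes the surrounding medium, with two continuum models for each of two solvents. The barrier, counted from the separated molecules, falls by 1.9 kcal/mol on the way from the gas phase into a conductor-like polarizable continuum model of acetonitrile, at B3LYP-D3(BJ)/def2-SVP, in electronic energy. With the other model of that solvent, the barrier, counted from the separated molecules, falls by 1.4 kcal/mol on the way from the gas phase into the SMD (solvation model based on density) continuum model of acetonitrile, at B3LYP-D3(BJ)/def2-SVP, in electronic energy. For the second solvent, the barrier, counted from the separated molecules, moves by 1.0 kcal/mol on the way from the gas phase into a conductor-like polarizable continuum model of toluene, at B3LYP-D3(BJ)/def2-SVP, in electronic energy: the two values count as about the same. Its other model completes the set: the barrier, counted from the separated molecules, moves by 0.4 kcal/mol on the way from the gas phase into the SMD (solvation model based on density) continuum model of toluene, at B3LYP-D3(BJ)/def2-SVP, in electronic energy: the two values count as about the same.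

Where does the step lead? The path has a -59.5 kcal/mol reaction energy at B3LYP-D3(BJ)/def2-SVP in the gas phase, in electronic energy, between the minima at the two ends of the path. The step shows a -59.4 kcal/mol reaction energy at ωB97M-V/def2-TZVP//B3LYP-D3(BJ)/def2-SVP in the gas phase, in electronic energy, between the minima at the two ends of the path.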